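`CC(=O)C[CH2:2][c:4]1[n:3][o:1][c:6](=O)[o:8]1`

The five-membered ring on the left holds C4, N3, O1, C6 and O8 in that order, and a side chain stands on C4. The chain begins at the methylene carbon C2, and a second methylene group and a methyl ketone stand beyond it. C6 carries a carbonyl oxygen outside the ring, so it has three oxygens around it. N3 has two neighbours, C4 and O1, both in the ring, and bears no substituent. The reaction as drawn is `CC(=O)C[CH2:2][c:4]1[n:3][o:1][c:6](=O)[o:8]1>>CC(=O)C[CH2:2][N:3]=[C:4]=[O:8].O=[C:6]=[O:1]`. As drawn, from left to right, this step is a loss of carbon dioxide from a dioxazolone to an isocyanate (the Lossen type).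

C4 is bonded to three atoms in the reactant: C2, N3 and O8. O1 stands between N3 and C6, and O8 stands between C6 and C4, so two oxygen links join C6 to the rest of the ring. Three bonds break in this step. C2-C4 breaks, which parts the side chain from its ring carbon. N3-O1 breaks and C6-O8 breaks, so the ring opens at two places and comes apart into two fragments. One bond forms: C2-N3, which puts the side chain on nitrogen. C4-O8 rises to a double bond, and O1-C6 rises to a double bond. At the new chain end, N3 bears C2 and C4, and C4 bears N3 and O8: this is the isocyanate group. C6 leaves with O1 and its carbonyl oxygen as carbon dioxide. The ketone, the methyl group and the second methylene group carry no labels and stand unchanged on both sides of the arrow.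

Counted from the reactant at its lowest located minimum: electronic energies, gas phase, geometries from B3LYP-D3(BJ)/def2-SVP throughout. Between B3LYP-D3(BJ)/def2-SVP and B3LYP-D3(BJ)/def2-TZVP this step's barrier moves by -4.0 kcal/mol: from 39.7 kcal/mol to 35.7 kcal/mol. That move has a median of -3.9 kcal/mol in its class (132 steps computed alike) and runs from -4.5 kcal/mol to -3.1 kcal/mol in eight of ten: this step lies inside that span. In eight of ten or more of these steps the class's median, added to the barrier at B3LYP-D3(BJ)/def2-SVP, gave the barrier at B3LYP-D3(BJ)/def2-TZVP to within 0.8 kcal/mol: on a next step of the class computed alike allow for that much. Held against this step: the sum, 35.8 kcal/mol, lies 0.1 kcal/mol from the barrier at B3LYP-D3(BJ)/def2-TZVP, 35.7 kcal/mol: inside the allowance. On the same geometries the more reliable ωB97M-V/def2-TZVP gives this step a barrier of 43.0 kcal/mol.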